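Let's start with what sits on the reacting atoms, class. Take the first partner, `[CH:2]#[N+:6][S-:7]`. C2 carries one hydrogen and is triply bonded to N6. N6 bears the positive charge, and S7, bonded to it, bears the negative charge. Now take the second partner, `Cc1ccc(C[C:3]#[CH:9])cc1`. Its triple bond runs between C3 and C9. C9 carries one hydrogen, and C3 carries a methylene group, which joins it to a benzene ring with a methyl group in the para position.

What do these two make? Here is the whole step: `[CH:2]#[N+:6][S-:7].Cc1ccc(C[C:3]#[CH:9])cc1>>Cc1ccc(C[c:3]2[s:7][n:6][cH:2][cH:9]2)cc1`. Look at the right-hand side and you find a new five-membered ring, with sulfur and nitrogen as neighbours in it. Which bonds are new? Two bonds form, C2-C9 and S7-C3. The methylene group stays on C3.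

The step drawn here, read from left to right, is a 1,3-dipolar cycloaddition of a nitrile sulfide to an alkyne.

So what do you need to ask? How high is the barrier of this step? And what becomes of that figure when you quote it in another kind of energy? Here the level is ωB97M-V/def2-TZVP//B3LYP-D3(BJ)/def2-SVP in the gas phase, energies are told in electronic energy and a barrier is measured from the complex of the two partners, save where something else is named.

Begin with the bare electronic energy, where the calculation gives a barrier of 15.2 kcal/mol in electronic energy above the complex of the two partners at ωB97M-V/def2-TZVP//B3LYP-D3(BJ)/def2-SVP in the gas phase. Now take the next term. Zero-point energy is the vibrational energy that a molecule still holds in its lowest vibrational state. Include it and you arrive at a barrier of 15.5 kcal/mol in electronic energy with zero-point energy above the complex of the two partners at ωB97M-V/def2-TZVP//B3LYP-D3(BJ)/def2-SVP in the gas phase.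

What about enthalpy? For this kind of energy you get a barrier of 14.6 kcal/mol in enthalpy above the complex of the two partners at ωB97M-V/def2-TZVP//B3LYP-D3(BJ)/def2-SVP in the gas phase.

And free energy? In the harmonic treatment the saddle point stands at a barrier of 15.2 kcal/mol in free energy (harmonic, 1 atm) above the complex of the two partners at ωB97M-V/def2-TZVP//B3LYP-D3(BJ)/def2-SVP in the gas phase. You can also see this as a shift: going from electronic energy to free energy (harmonic, 1 atm) at B3LYP-D3(BJ)/def2-SVP in the gas phase moves the barrier, counted from the complex of the two partners, by 0.0 kcal/mol: the two values count as about the same.

Next, treat the low modes after Grimme, and you have a barrier of 15.7 kcal/mol in free energy (low modes after Grimme, 1 atm) above the complex of the two partners at ωB97M-V/def2-TZVP//B3LYP-D3(BJ)/def2-SVP in the gas phase.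

One choice remains, the standard state. With the harmonic treatment, the other standard state gives a barrier of 15.2 kcal/mol in free energy (harmonic, 1 M) above the complex of the two partners at ωB97M-V/def2-TZVP//B3LYP-D3(BJ)/def2-SVP in the gas phase. With the low modes after Grimme, it gives a barrier of 15.7 kcal/mol in free energy (low modes after Grimme, 1 M) above the complex of the two partners at ωB97M-V/def2-TZVP//B3LYP-D3(BJ)/def2-SVP in the gas phase.

Where does the step lead, then? The step has a reaction energy of -85.6 kcal/mol in electronic energy between the minima at the two ends of the path at ωB97M-V/def2-TZVP//B3LYP-D3(BJ)/def2-SVP in the gas phase. It has a reaction energy of -79.8 kcal/mol in electronic energy between the minima at the two ends of the path at B3LYP-D3(BJ)/def2-SVP in the gas phase.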